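Which bonds have to be made and which broken, atom by atom, can be read from `[CH:6]#[N+:3][S-:8].C[C:7]#[CH:1]>>C[c:7]1[cH:6][n:3][s:8][cH:1]1`. The step drawn here, read from left to right, is a 1,3-dipolar cycloaddition of a nitrile sulfide to an alkyne. The left side holds two molecules. The first, `[CH:6]#[N+:3][S-:8]`, is the nitrile sulfide, a chain of three heavy atoms: C6 carries one hydrogen and a triple bond to N3, N3 carries the formal plus charge, and S8 at the end of the chain carries the formal minus charge. The second, `[CH:1]#[C:7]C`, is the alkyne, with a methyl group on C7 and a hydrogen on C1 at the two ends of its triple bond. The right side holds one molecule, `C[c:7]1[cH:6][n:3][s:8][cH:1]1`, a five-membered ring with sulfur and nitrogen side by side and no formal charges. Every atom on the left stands in the product. C6-N3 and C7-C1 are triple bonds on the left and ring bonds on the right. The new bonds are C6-C7, to the carbon with the methyl group, and S8-C1, to the carbon with the hydrogen. In this class two molecules become one; the two reaction energies told here are taken between the separate, relaxed molecules of the two sides, as the product side's energy less the reactant side's; everything here is at B3LYP-D3(BJ)/def2-SVP in the gas phase, the geometries and harmonic frequencies too; each species counts as an ideal gas at 1 atm, 298.15 K. A correction of +15.9 kcal/mol leads from this step's reaction energy of -82.6 kcal/mol in electronic energy to -66.7 kcal/mol in free energy. By itself the entropy term is +12.2 kcal/mol: of two molecules' translation and rotation only one molecule's is left in the product; beside the entropy term stands +3.7 kcal/mol of zero-point energy and thermal enthalpy. Taking every class together, over 22,021 computed steps in which two molecules become one, none larger than 28 non-hydrogen atoms, the correction has a median of +18.1 kcal/mol, and four in five lie between +16.1 kcal/mol and +19.7 kcal/mol; for a step whose class is not counted, that gives: electronic reaction energy plus 18.1 kcal/mol, margin 2.0 kcal/mol. That margin comes from the classes counted, most of them cycloadditions, and does not hold for every class: many steps that join two molecules add only about 15 kcal/mol. Set apart as this class, 396 counted steps show a median correction of +17.4 kcal/mol, with +15.9 kcal/mol to +19.4 kcal/mol for four in five; this step's own correction lies at the lower end of that range. The class's rule gives a further step's reaction energy in free energy as its electronic reaction energy plus 17.4 kcal/mol, give or take 2.0 kcal/mol, that range's farthest reach from its median; neither margin says how accurate a reaction energy is at this level: each measures the spread of the correction. On this step, by the count of molecules alone, -82.6 kcal/mol plus 18.1 kcal/mol gives -64.5 kcal/mol, 2.2 kcal/mol from the computed -66.7 kcal/mol: outside the count's margin of 2.0 kcal/mol. The class's rule yields -82.6 kcal/mol plus 17.4 kcal/mol, that is -65.2 kcal/mol, and leaves 1.5 kcal/mol to the computed -66.7 kcal/mol: inside the class's margin of 2.0 kcal/mol; here the class's rule comes nearer.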